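`C/[N:7]=[C:2](/C)[N:5](O)[CH:1]=O`

Two groups sit on N5 of the reactant in `C/[N:7]=[C:2](/C)[N:5](O)[CH:1]=O>>C[N:7]([CH:1]=O)/[C:2](C)=[N:5]\O`: a hydroxyl group and the formyl group with its carbon C1. What changes in this step is this: a carbon-nitrogen bond forms, a carbon-nitrogen bond breaks, a carbon-nitrogen single bond becomes a double bond and a carbon-nitrogen double bond becomes a single bond; the class of this step holds steps that start from one molecule, taken from a public data set and computed anew, that share one pattern of such changes with it. The sorting looks at the changing bonds and at which of them share an atom, at nothing beyond in the molecule; the members hold up to 9 non-hydrogen atoms. The reactant is one open-chain molecule in which C2 stands between two nitrogen atoms and also carries a methyl group. Towards N7, which bears the second methyl group, C2 is drawn with a double bond; towards N5 it is drawn with a single bond. N5 has three single bonds, to C2, to the hydroxyl oxygen and to C1, and C1 bears a hydrogen and a doubly bonded oxygen. N7 and C1 are unbonded in the reactant, with C2 and N5 lying between them along the chain. The N7-C1 bond forms and the C1-N5 bond breaks in the same step. C2-N5 rises to a double bond and N7-C2 drops to a single bond. At the saddle point the reacting atoms C1, N5, C2 and N7 form a ring of four atoms. N7 now bears the formyl group beside its methyl group, and the hydroxyl group is the one substituent left on N5. Measured from the minimum at the reactant end of the path, the two barriers share one level, B3LYP-D3(BJ)/def2-SVP in the gas phase, which also gave geometries and harmonic frequencies; in this class one molecule passes through the saddle point. Vibrations keep half a quantum each even at absolute zero: the zero-point energy; its change on the way to the saddle point goes into the barrier. A correction of -1.9 kcal/mol leads from this step's barrier of 63.2 kcal/mol in electronic energy to 61.3 kcal/mol with zero-point energy. 76 of this class's steps give a median correction of -2.2 kcal/mol; their middle four fifths span -3.1 kcal/mol to -1.5 kcal/mol; the step told here lies inside that range. On a further step of the class take 2.2 kcal/mol off the electronic barrier and keep a margin of 0.9 kcal/mol: that held in at least four of five counted steps. Checked on this step itself: 61.0 kcal/mol from the rule, 61.3 kcal/mol from the calculation, a distance of 0.3 kcal/mol, inside the margin.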